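The bonds to make in `CC(=O)[N-:2]/[N+:7](C)=[N:1]/C.CC(=O)O[CH:9]=[CH2:5]>>CC(=O)O[C@H:9]1[N:2](C(C)=O)[N:7](C)[N:1](C)[CH2:5]1` are N1-C5 and N2-C9, and the bonds to take down a notch are N1-N7 and C5-C9. The step drawn here, read from left to right, is a 1,3-dipolar cycloaddition of an azimine to an alkene.

Look at the azimine partner. It is an open chain of three nitrogens, N2, N7 and N1. N7 is the middle atom: it carries a methyl group and the formal positive charge, and it is joined to N1 by a double bond and to N2 by a single bond. N2, at one end of the chain, carries an acetyl group, attached through the carbonyl carbon, and the formal negative charge. N1, at the other end, carries a methyl group and has no formal charge.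

The alkene partner is vinyl acetate. C5 is a plain methylene end with two hydrogens. C9 carries one hydrogen and the oxygen of the acetate group, so that group sits directly on the reacting carbon.

Now pair up the ends. N1, the methyl-bearing nitrogen, bonds to C5, the methylene end, and N2, the acetyl-bearing nitrogen, bonds to C9, the oxygen-bearing carbon. Nothing breaks outright in this step: N1-N7 drops to a single bond and C5-C9 drops to a single bond. The acetyl, acetate and methyl groups stay as they are.

Two molecules have become one neutral five-membered ring of three nitrogens and two carbons. In that ring, C9 bears the acetate oxygen, one hydrogen, N2 and C5, and it is drawn as a stereocentre.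

The geometries come from B3LYP-D3(BJ)/def2-SVP; the barriers, electronic energies in the gas phase, count from the separated molecules. This step's numbers are for its endo transition state. From M06-2X/def2-TZVP to ωB97M-V/def2-TZVP this step's barrier goes from 16.2 kcal/mol to 15.8 kcal/mol: by -0.4 kcal/mol. That move has a median of -0.6 kcal/mol in its class (162 steps computed alike) and runs from -1.4 kcal/mol to +0.2 kcal/mol in eight of ten: this step lies inside that span. A next step of this class computed alike: its barrier at M06-2X/def2-TZVP plus the class's median, give or take 0.8 kcal/mol, is what to expect at ωB97M-V/def2-TZVP: it held in eight of ten or more of these steps. This step's own sum, 15.6 kcal/mol, misses its barrier at ωB97M-V/def2-TZVP by 0.2 kcal/mol: within the allowance; with nothing added the two barriers lie 0.4 kcal/mol apart; this step is one of the 162 steps counted.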